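Before any number, look at what hangs on the reacting atoms. In the ring partner `CS[C:8]1=[CH:9]C(=O)CCC1`, C8 carries a methylthio group and is joined by a double bond to C9. C9 carries one hydrogen and stands next to the ketone carbon of the ring. That ring has six atoms. The small partner `[CH:6]#[N+:1][O-:7]` is three atoms in a row: C6 with its hydrogen, then N1 with a formal plus charge, then O7 with a formal minus charge.

The whole step as drawn is `[CH:6]#[N+:1][O-:7].CS[C:8]1=[CH:9]C(=O)CCC1>>CS[C@:8]12CCCC(=O)[C@H:9]1[O:7][N:1]=[CH:6]2`.

As drawn, from left to right, this step is a 1,3-dipolar cycloaddition of a nitrile oxide to an alkene.

Two bonds form, C6-C8 and O7-C9. So the carbon bearing sulfur ends up joined to C6, and the carbon beside the ketone ends up joined to oxygen. C8-C9 drops to a single bond. In the product, C6 and N1 are joined by a double bond, and a new ring of five atoms, C6, N1, O7, C9 and C8, shares its C8-C9 edge with the old ring.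

What I want to know before planning anything is how high the climb to the saddle point is. Counted from where? And does the answer move when the method changes?

For the figures, energies are given in electronic energy at ωB97M-V/def2-TZVP//B3LYP-D3(BJ)/def2-SVP in the gas phase and a barrier is counted from the separated molecules, unless something else is named. The climb comes out as a barrier of 23.0 kcal/mol above the separated molecules, in electronic energy at ωB97M-V/def2-TZVP//B3LYP-D3(BJ)/def2-SVP in the gas phase.

The two molecules also settle into a complex at the start of the path, and that minimum is a starting point of its own. The same saddle point has a barrier of 26.7 kcal/mol above the complex of the two partners, in electronic energy at ωB97M-V/def2-TZVP//B3LYP-D3(BJ)/def2-SVP in the gas phase.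

How far apart do the two zeros lie at the level that supplied the geometries? Counted from the complex of the two partners the barrier in electronic energy at B3LYP-D3(BJ)/def2-SVP in the gas phase is 6.3 kcal/mol higher than counted from the separated molecules. Keep basis-set superposition in mind: with a double-zeta basis, partners that sit close use each other's basis functions, so the complex and the saddle point both come out a few kcal/mol too low relative to the separated molecules.

Now the method. What happens to the climb when the structures stay put and only the energy calculation changes? Keeping the structures of the saddle point and of the minima on both sides as B3LYP-D3(BJ)/def2-SVP gave them, the barrier in electronic energy above the separated molecules in the gas phase is 18.3 kcal/mol at B3LYP-D3(BJ)/def2-SVP, 21.4 kcal/mol at B3LYP-D3(BJ)/def2-TZVP, 23.4 kcal/mol at M06-2X/6-311+G(d,p), 22.3 kcal/mol at ωB97X-D/def2-SVP and 23.0 kcal/mol at ωB97M-V/def2-TZVP.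

Take the shifts against the starting method one at a time. Going from B3LYP-D3(BJ)/def2-SVP to B3LYP-D3(BJ)/def2-TZVP//B3LYP-D3(BJ)/def2-SVP, in electronic energy in the gas phase, raises the barrier, counted from the separated molecules, by 3.1 kcal/mol. Next, going from B3LYP-D3(BJ)/def2-SVP to ωB97X-D/def2-SVP//B3LYP-D3(BJ)/def2-SVP, in electronic energy in the gas phase, raises the barrier, counted from the separated molecules, by 4.0 kcal/mol. And going from B3LYP-D3(BJ)/def2-SVP to M06-2X/6-311+G(d,p)//B3LYP-D3(BJ)/def2-SVP, in electronic energy in the gas phase, raises the barrier, counted from the separated molecules, by 5.1 kcal/mol.

Where does the step lead, once both new bonds are in place? The step has a reaction energy of -22.5 kcal/mol between the minima at the two ends of the path, in electronic energy at B3LYP-D3(BJ)/def2-SVP in the gas phase. It also has a reaction energy of -32.6 kcal/mol between the minima at the two ends of the path, in electronic energy at ωB97M-V/def2-TZVP//B3LYP-D3(BJ)/def2-SVP in the gas phase.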